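`CC(C)C/[C:9](=[CH:4]/[CH:6]=[N:8]/C)[CH3:2]`

Let us begin with what is drawn on the board. H2 sits on C2, a methyl carbon attached to C9. C9 also carries an isobutyl group and is double-bonded to C4. C4 is joined to C6, and C6 is double-bonded to N8, which bears a methyl group. Here is the step as we will follow it: `CC(C)C/[C:9](=[CH:4]/[CH:6]=[N:8]/C)[CH3:2]>>CC(C)C[C:9](/[CH:4]=[CH:6]\[NH:8]C)=[CH2:2]`. The step drawn here, read from left to right, is a [1,5] sigmatropic shift of hydrogen from a methyl group, cis to the imine carbon and facing the lone pair of nitrogen, to the nitrogen of a 1-azadiene, giving a dienamine. Reading across the arrow, H2-N8 forms and H2-C2 breaks. C2-C9 rises to a double bond, C9-C4 drops to a single bond, C4-C6 rises to a double bond, and C6-N8 drops to a single bond.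

What might we have expected from these structures alone? The forecaster reasoned that an imine is generally more stable than its enamine tautomer. It reasoned that a trisubstituted alkene is traded for a terminal one, so the step should run clearly uphill. For the barrier the forecaster reasoned that a carbon-hydrogen bond would have to break with only partial compensation. It reasoned that nitrogen would accept the hydrogen somewhat better than carbon, and that the uphill energy should push the barrier back up.

Now we need numbers on the board. What follows is electronic energy at ωB97M-V/def2-TZVP on geometries from B3LYP-D3(BJ)/def2-SVP in the gas phase, with each barrier counted from the reactant at its lowest located minimum, wherever nothing else is named. For the saddle point itself, the calculation arrives at a barrier that comes to 30.7 kcal/mol in electronic energy above the reactant at its lowest located minimum at ωB97M-V/def2-TZVP//B3LYP-D3(BJ)/def2-SVP in the gas phase. The blind forecast of 33.0 kcal/mol for the barrier in electronic energy above the reactant at its lowest located minimum at ωB97M-V/def2-TZVP//B3LYP-D3(BJ)/def2-SVP in the gas phase came out 2.3 kcal/mol too high.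

Let us take the same saddle point through the other kinds of energy, one column at a time. With zero-point energy we write a barrier that comes to 27.9 kcal/mol in electronic energy with zero-point energy above the reactant at its lowest located minimum at ωB97M-V/def2-TZVP//B3LYP-D3(BJ)/def2-SVP in the gas phase. The enthalpy column holds a barrier that comes to 27.3 kcal/mol in enthalpy above the reactant at its lowest located minimum at ωB97M-V/def2-TZVP//B3LYP-D3(BJ)/def2-SVP in the gas phase. Next on the board stands a barrier that comes to 28.6 kcal/mol in free energy (harmonic, 1 atm) above the reactant at its lowest located minimum at ωB97M-V/def2-TZVP//B3LYP-D3(BJ)/def2-SVP in the gas phase. Changing the standard state brings us to a barrier that comes to 28.6 kcal/mol in free energy (harmonic, 1 M) above the reactant at its lowest located minimum at ωB97M-V/def2-TZVP//B3LYP-D3(BJ)/def2-SVP in the gas phase.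

The treatment of low modes after Grimme gives each vibration an entropy between that of a harmonic oscillator and that of a free rotor, closer to the rotor the softer the vibration, while zero-point energy and enthalpy stay harmonic. With that treatment we have a barrier that comes to 28.7 kcal/mol in free energy (low modes after Grimme, 1 atm) above the reactant at its lowest located minimum at ωB97M-V/def2-TZVP//B3LYP-D3(BJ)/def2-SVP in the gas phase. Its partner in the other standard state is a barrier that comes to 28.7 kcal/mol in free energy (low modes after Grimme, 1 M) above the reactant at its lowest located minimum at ωB97M-V/def2-TZVP//B3LYP-D3(BJ)/def2-SVP in the gas phase.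

Now we keep the geometries and change the method. Side by side, on the geometries optimised at B3LYP-D3(BJ)/def2-SVP, the saddle point's and those of the minima on both sides, the barrier in electronic energy above the reactant at its lowest located minimum in the gas phase comes to 26.2 kcal/mol at B3LYP-D3(BJ)/def2-SVP, 28.9 kcal/mol at B3LYP-D3(BJ)/def2-TZVP, 29.9 kcal/mol at ωB97X-D/6-311+G(d,p), 30.3 kcal/mol at ωB97X-D/def2-TZVP and 30.7 kcal/mol at ωB97M-V/def2-TZVP. We can also write three of these as shifts against the level of the geometries. For the first, in electronic energy in the gas phase, the change from B3LYP-D3(BJ)/def2-SVP to B3LYP-D3(BJ)/def2-TZVP//B3LYP-D3(BJ)/def2-SVP raises the barrier, counted from the reactant at its lowest located minimum, by 2.7 kcal/mol. For the second, in electronic energy in the gas phase, the change from B3LYP-D3(BJ)/def2-SVP to ωB97X-D/6-311+G(d,p)//B3LYP-D3(BJ)/def2-SVP raises the barrier, counted from the reactant at its lowest located minimum, by 3.7 kcal/mol. And for the third, in electronic energy in the gas phase, the change from B3LYP-D3(BJ)/def2-SVP to ωB97X-D/def2-TZVP//B3LYP-D3(BJ)/def2-SVP raises the barrier, counted from the reactant at its lowest located minimum, by 4.1 kcal/mol.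

Where does the step lead? We start with a reaction energy that comes to 4.4 kcal/mol in electronic energy between the minima at the two ends of the path at B3LYP-D3(BJ)/def2-SVP in the gas phase. We then write a reaction energy that comes to 4.9 kcal/mol in electronic energy between the minima at the two ends of the path at ωB97M-V/def2-TZVP//B3LYP-D3(BJ)/def2-SVP in the gas phase. We also have a reaction energy that comes to 6.8 kcal/mol in electronic energy between the reactant and the product, each at its lowest located minimum at ωB97M-V/def2-TZVP//B3LYP-D3(BJ)/def2-SVP in the gas phase. The blind forecast of 8.0 kcal/mol for the reaction energy in electronic energy between the reactant and the product, each at its lowest located minimum at ωB97M-V/def2-TZVP//B3LYP-D3(BJ)/def2-SVP in the gas phase came out 1.2 kcal/mol too high, which counts as a hit.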